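Start with what sits on the reacting atoms. In the azide `C=C[N:4]=[N+:7]=[N-:1]` a vinyl group hangs on N4, and the chain runs through N7 to the end atom N1. In the alkyne `CC(=O)N(C)C[C:3]#[CH:5]`, C5 is the terminal carbon with its one hydrogen, while C3 carries a methylene group leading to an amide nitrogen with a methyl and an acetyl group on it. The whole step is drawn as `C=C[N:4]=[N+:7]=[N-:1].CC(=O)N(C)C[C:3]#[CH:5]>>C=C[n:4]1[n:7][n:1][cH:5][c:3]1CN(C)C(C)=O`.

The step drawn here, read from left to right, is a 1,3-dipolar cycloaddition of an azide to an alkyne.

Two bonds form, N4-C3 and N1-C5. The vinyl group stays on N4 and the methylene chain stays on C3. The product has a five-membered ring of three nitrogens and two carbons.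

How high is the pass between the two molecules? And how far does that figure move with the choice of energy, method and medium? A number needs its terms first: the level is ωB97M-V/def2-TZVP//B3LYP-D3(BJ)/def2-SVP in the gas phase, the energies are given in electronic energy and a barrier is counted from the separated molecules, unless something else is named. On those terms the calculation puts the climb at a barrier of 17.3 kcal/mol at ωB97M-V/def2-TZVP//B3LYP-D3(BJ)/def2-SVP in the gas phase, in electronic energy, above the separated molecules.

Now go through the kinds of energy, one at a time. Zero-point energy comes first, with a barrier of 18.2 kcal/mol at ωB97M-V/def2-TZVP//B3LYP-D3(BJ)/def2-SVP in the gas phase, in electronic energy with zero-point energy, above the separated molecules. Enthalpy is the next entry, with a barrier of 17.8 kcal/mol at ωB97M-V/def2-TZVP//B3LYP-D3(BJ)/def2-SVP in the gas phase, in enthalpy, above the separated molecules. For free energy, the computed figure is a barrier of 29.6 kcal/mol at ωB97M-V/def2-TZVP//B3LYP-D3(BJ)/def2-SVP in the gas phase, in free energy (harmonic, 1 atm), above the separated molecules. Switching the standard state gives a barrier of 27.7 kcal/mol at ωB97M-V/def2-TZVP//B3LYP-D3(BJ)/def2-SVP in the gas phase, in free energy (harmonic, 1 M), above the separated molecules.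

The soft vibrations can also be handled differently. The treatment of low modes after Grimme gives each vibration an entropy between that of a harmonic oscillator and that of a free rotor, closer to the rotor the softer the vibration, and it keeps zero-point energy and enthalpy harmonic. That treatment gives a barrier of 31.2 kcal/mol at ωB97M-V/def2-TZVP//B3LYP-D3(BJ)/def2-SVP in the gas phase, in free energy (low modes after Grimme, 1 atm), above the separated molecules. With the standard state switched as well, the answer is a barrier of 29.3 kcal/mol at ωB97M-V/def2-TZVP//B3LYP-D3(BJ)/def2-SVP in the gas phase, in free energy (low modes after Grimme, 1 M), above the separated molecules.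

Next comes the method, with the structures left as they are. On the geometries optimised at B3LYP-D3(BJ)/def2-SVP, the saddle point's and those of the minima on both sides, the barrier in electronic energy above the separated molecules in the gas phase comes to 10.1 kcal/mol at B3LYP-D3(BJ)/def2-SVP, 10.2 kcal/mol at PBE0-D3(BJ)/def2-SVP, 14.7 kcal/mol at ωB97X-D/def2-SVP and 17.3 kcal/mol at ωB97M-V/def2-TZVP. Taking the functionals singly, in electronic energy in the gas phase, the change from B3LYP-D3(BJ)/def2-SVP to PBE0-D3(BJ)/def2-SVP//B3LYP-D3(BJ)/def2-SVP moves the barrier, counted from the separated molecules, by 0.1 kcal/mol: the two values count as about the same. For the remaining one, in electronic energy in the gas phase, the change from B3LYP-D3(BJ)/def2-SVP to ωB97X-D/def2-SVP//B3LYP-D3(BJ)/def2-SVP raises the barrier, counted from the separated molecules, by 4.6 kcal/mol.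

Last comes the surrounding solvent, as a continuum. In the first case, the barrier, counted from the separated molecules, rises by 2.6 kcal/mol on the way from the gas phase into a conductor-like polarizable continuum model of acetonitrile, at B3LYP-D3(BJ)/def2-SVP, in electronic energy. A second model of that solvent has it that the barrier, counted from the separated molecules, rises by 1.5 kcal/mol on the way from the gas phase into the SMD (solvation model based on density) continuum model of acetonitrile, at B3LYP-D3(BJ)/def2-SVP, in electronic energy. Turning to the other solvent, the barrier, counted from the separated molecules, rises by 1.5 kcal/mol on the way from the gas phase into a conductor-like polarizable continuum model of toluene, at B3LYP-D3(BJ)/def2-SVP, in electronic energy. With its second model, the barrier, counted from the separated molecules, moves by 0.3 kcal/mol on the way from the gas phase into the SMD (solvation model based on density) continuum model of toluene, at B3LYP-D3(BJ)/def2-SVP, in electronic energy: the two values count as about the same.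

Then there is where the step leads. The ring closure comes with a -68.5 kcal/mol reaction energy at ωB97M-V/def2-TZVP//B3LYP-D3(BJ)/def2-SVP in the gas phase, in electronic energy, between the minima at the two ends of the path. The geometry's functional shows a -67.1 kcal/mol reaction energy at B3LYP-D3(BJ)/def2-SVP in the gas phase, in electronic energy, between the minima at the two ends of the path.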